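I start with what the forecaster could see: two drawn molecules, the list of bonds that change, the method and the medium. It could see no energy, no length, no bond order.

Let me lay out the same structures. The whole step is `CC(=O)[N-:8][N+:3](C)=[CH2:5].COC(=O)O[CH:6]=[CH2:4]>>COC(=O)O[C@H:6]1[CH2:5][N:3](C)[N:8](C(C)=O)[CH2:4]1`. To name the players, partner A is `[CH2:5]=[N+:3](C)[N-:8]C(C)=O`, which bears N3, C5 and N8, and partner B is `[CH2:4]=[CH:6]OC(=O)OC`, which bears C4 and C6. In partner A, C5 is a methylene end doubly bonded to N3, which carries the formal positive charge and a methyl group. N8 carries the formal negative charge and an acetyl group. In partner B, C4 is the methylene end of the alkene. C6 bears the oxygen of the carbonate group. C5-C6 forms. N8-C4 forms. The product has a five-membered ring with two adjacent nitrogen atoms.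

Now the forecast. The forecaster pictured both new bonds being made in a single transition state. It reasoned that the carbonate oxygen should make C4 the nucleophilic end of the alkene and that C6 should be the end able to carry positive character. The forecaster thought C5 to be the electrophilic site of partner A and N8 the nucleophilic one. Pairing C5 with C6 and N8 with C4 would therefore leave the natural pairing unused, in the forecaster's view. It reasoned further that the acetyl group should spread out the lone pair on N8 and should dull its nucleophilicity. From this the forecaster expected a barrier above that of a well-paired case. On the lengths, the forecaster expected C5-C6 to be the more developed contact, because the carbonate oxygen should steady whatever character emerges at C6. It expected the bond to the acetylated N8 to be the longer of the two. The forecaster assumed a moderately exothermic ring closure, so the transition state should sit in the middle of the path.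

Now the calculation. I take geometry before energy. At the optimised saddle point, which has the exo shape, I find a C5-C6 distance of 2.23 Å at the transition state. On that contact, the forecast of 2.25 Å for C5-C6 is 0.02 Å longer than the calculated value and counts as a hit. Then the other contact: the same structure has an N8-C4 distance of 2.23 Å. The forecast of 2.40 Å for N8-C4 is 0.17 Å longer than the calculated value.

Next question: how high is it? A convention before any energy: what follows is electronic energy at ωB97M-V/def2-TZVP on geometries from B3LYP-D3(BJ)/def2-SVP in the gas phase wherever nothing else is named, with each barrier counted from the separated molecules. One estimate comes out as a barrier of 7.2 kcal/mol in electronic energy above the separated molecules at B3LYP-D3(BJ)/def2-SVP in the gas phase. The other energy evaluation yields a barrier of 12.9 kcal/mol in electronic energy above the separated molecules at ωB97M-V/def2-TZVP//B3LYP-D3(BJ)/def2-SVP in the gas phase. Set against this number, the blind forecast of 20.0 kcal/mol for the barrier in electronic energy above the separated molecules at ωB97M-V/def2-TZVP//B3LYP-D3(BJ)/def2-SVP in the gas phase lies 7.1 kcal/mol over the calculated value.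

Where does the ring closure end up in energy? I read a -50.8 kcal/mol reaction energy in electronic energy between the separate, relaxed molecules of the two sides at ωB97M-V/def2-TZVP//B3LYP-D3(BJ)/def2-SVP in the gas phase.

One question is left: how far have the bonds come at the saddle point? A definition is needed: by bond order is meant the Wiberg bond order in the IAO basis, by charge the IAO charge, at B3LYP-D3(BJ)/def2-SVP. By that count, C5-C6 has made 35% of its change in bond order at the transition state, and N8-C4 has made 31% of its change in bond order. The two forming bonds have made 33% of their change in bond order on average. As to the place of the saddle point on the path, the blind forecast that the transition state would be central does not hold: the saddle point is early.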